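Let us start from the bonds that change, with the whole reaction on the board: `C[C:4](=[CH2:7])[C:8](F)=[CH2:2].FC(F)(F)[CH:1]=[O:5]>>C[C:4]1=[C:8](F)[CH2:2][C@H:1](C(F)(F)F)[O:5][CH2:7]1`. One partner is a diene with a methyl group on one inner carbon and a fluorine on the other; its companion is an aldehyde bearing a trifluoromethyl group. Two bonds form, C2-C1 and C7-O5, and a six-membered ring with one oxygen closes. At the reactant end of the path the two partners lie side by side in one complex.

Bond by bond, the Wiberg order (IAO basis, at B3LYP-D3(BJ)/def2-SVP) at the reactant end of the path, then at the transition state, then at the product end: C2-C1 0.03, 0.50, 0.98; C7-O5 0.01, 0.26, 0.96; C8-C4 1.06, 1.29, 1.78; C2-C8 1.78, 1.36, 1.02; C4-C7 1.84, 1.54, 1.00; C1-O5 1.94, 1.47, 0.98.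

The bond C2-C1 joins the methylene end next to the fluorine-bearing carbon to the aldehyde carbon, while C7-O5 joins the other methylene end to the carbonyl oxygen. In the calculation, at the transition state C2-C1, which forms, has gone through 49% of its change in bond order, the most among the bonds that form or break, and C7-O5, which forms, through 26%, the least.

Atom by atom, the IAO charge, at B3LYP-D3(BJ)/def2-SVP, in e at the reactant end of the path, the transition state, the product end: C2 -0.36, -0.33, -0.29; C8 0.30, 0.35, 0.27; C4 0.00, -0.03, -0.06; C7 -0.27, -0.15, -0.04; C1 0.22, 0.12, 0.06; O5 -0.33, -0.46, -0.38.

O5 is the carbonyl oxygen of the aldehyde, bonded as drawn only to C1, the carbon that carries the trifluoromethyl group. For this atom we read that on the way to the transition state O5 has become more negative by 0.13 e: the largest such shift among the labelled atoms. C7 is the methylene end attached to C4, the carbon with the methyl group, and it is the atom that becomes the ring neighbour of the oxygen. Here the computed charges show that on the way to the transition state C7 has become more positive by 0.12 e: the largest such shift among the labelled atoms. By the transition state about half of the shift in charge on the labelled atoms has taken place. Added up over the changing bonds that end at one atom, the Wiberg orders at the reactant end of the path, at the transition state and at the product end come to: O5 (C7-O5 and C1-O5): 1.95, 1.73, 1.94, lowest at the transition state; C7 (C7-O5 and C4-C7): 1.85, 1.80, 1.96, at the transition state neither lowest nor highest by as much as 0.10.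

For the endo approach of the aldehyde to the diene, through a ring of six reacting atoms, the calculation gives a 15.7 kcal/mol barrier in electronic energy above the separated molecules at ωB97M-V/def2-TZVP//B3LYP-D3(BJ)/def2-SVP in the gas phase.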